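In `C[C@@:4]12[N:6]=[N:9][C@@H:8]([N:7]=[N:3]1)[C:5](C)=[C:1]2C(F)(F)F>>C[c:4]1[n:6][n:9][cH:8][c:5](C)[c:1]1C(F)(F)F.[N:7]#[N:3]` two bonds have to break, C4-N3 and N7-C8, and no new bond has to form between atoms that are unlinked in the reactant. C4 carries a methyl group and C8 a hydrogen. These two bridgehead atoms are tied together by three bridges of two atoms each: N6 and N9, N3 and N7, and C1 and C5. C1 bears the trifluoromethyl group and C5 a methyl group. Any two of the bridges span a six-membered ring. The bridge of N3 and N7 leaves as `[N:7]#[N:3]`, and N3-N7, a double bond in the drawing of the reactant, ends as the triple bond of that molecule. The atoms C4, N6, N9, C8, C5 and C1 stay behind as the six-membered ring of `Cc1cnnc(C)c1C(F)(F)F`. The step drawn here, read from left to right, is a retro-Diels-Alder loss of dinitrogen from the bicyclic adduct of an azine and an alkyne.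

How high is the saddle point of this step, and how far does that number differ from level to level? What energy lies between the two sides of the reaction? The saddle point and the minima on both sides were optimised at B3LYP-D3(BJ)/def2-SVP, and every other level here is a single point on those geometries. The level is B3LYP-D3(BJ)/def2-SVP in the gas phase and the energies are given in electronic energy, unless something else is named; a barrier is counted from the reactant at its lowest located minimum. On that footing the calculation finds a 1.4 kcal/mol barrier above the reactant at its lowest located minimum, in electronic energy at B3LYP-D3(BJ)/def2-SVP in the gas phase. A first single point gives a 1.9 kcal/mol barrier above the reactant at its lowest located minimum, in electronic energy at M06-2X/6-31G(d)//B3LYP-D3(BJ)/def2-SVP in the gas phase. A second one gives a 2.3 kcal/mol barrier above the reactant at its lowest located minimum, in electronic energy at PBE0-D3(BJ)/def2-TZVP//B3LYP-D3(BJ)/def2-SVP in the gas phase. Two further single points close the series: the third comes to a 2.4 kcal/mol barrier above the reactant at its lowest located minimum, in electronic energy at ωB97X-D/6-311+G(d,p)//B3LYP-D3(BJ)/def2-SVP in the gas phase, the fourth to a 2.3 kcal/mol barrier above the reactant at its lowest located minimum, in electronic energy at ωB97X-D/def2-TZVP//B3LYP-D3(BJ)/def2-SVP in the gas phase.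

Now the reaction energies. The step as drawn carries a -56.7 kcal/mol reaction energy between the separate, relaxed molecules of the two sides, in electronic energy at B3LYP-D3(BJ)/def2-SVP in the gas phase. The first single point returns a -56.8 kcal/mol reaction energy between the separate, relaxed molecules of the two sides, in electronic energy at M06-2X/6-31G(d)//B3LYP-D3(BJ)/def2-SVP in the gas phase, and the second a -51.5 kcal/mol reaction energy between the separate, relaxed molecules of the two sides, in electronic energy at PBE0-D3(BJ)/def2-TZVP//B3LYP-D3(BJ)/def2-SVP in the gas phase. The remaining two come to a -58.1 kcal/mol reaction energy between the separate, relaxed molecules of the two sides, in electronic energy at ωB97X-D/6-311+G(d,p)//B3LYP-D3(BJ)/def2-SVP in the gas phase and a -60.0 kcal/mol reaction energy between the separate, relaxed molecules of the two sides, in electronic energy at ωB97X-D/def2-TZVP//B3LYP-D3(BJ)/def2-SVP in the gas phase.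

What remains is the size of the shift in the barrier against the level of the geometry, taken in the same order. Going from B3LYP-D3(BJ)/def2-SVP to M06-2X/6-31G(d)//B3LYP-D3(BJ)/def2-SVP, in electronic energy in the gas phase, moves the barrier, counted from the reactant at its lowest located minimum, by 0.5 kcal/mol, which counts as about the same. Next, going from B3LYP-D3(BJ)/def2-SVP to PBE0-D3(BJ)/def2-TZVP//B3LYP-D3(BJ)/def2-SVP, in electronic energy in the gas phase, moves the barrier, counted from the reactant at its lowest located minimum, by 0.9 kcal/mol, which counts as about the same. Finally, going from B3LYP-D3(BJ)/def2-SVP to ωB97X-D/def2-TZVP//B3LYP-D3(BJ)/def2-SVP, in electronic energy in the gas phase, moves the barrier, counted from the reactant at its lowest located minimum, by 0.9 kcal/mol, which counts as about the same.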